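`CN1[CH2:7][CH:8]=[CH:6][CH2:5]1>>Cn1[cH:7][cH:8][cH:6][cH:5]1.[H][H]`

`CN1[CH2:7][CH:8]=[C:6](Oc2ccccc2)[CH2:5]1>>Cn1[cH:7][cH:8][c:6](Oc2ccccc2)[cH:5]1.[H][H]`

The two reactions shown share their class: either one, taken from left to right as drawn, is a loss of dihydrogen from a five-membered ring (a 1,4-elimination across the ring).

The hydrogen member and the phenoxy member are built on one skeleton: a ring of one nitrogen and four carbons, with a methyl group on the nitrogen. Going round from the nitrogen, the ring carbons are C7, C8, C6 and C5. The left-hand side of each reaction holds one molecule, with a double bond between C8 and C6 and two hydrogens on each of C7 and C5; H7 is one of those on C7, and H5 is one of those on C5. The right-hand side holds two molecules: the ring with one hydrogen on each of C7 and C5, and dihydrogen. In both reactions, H7-C7 breaks, C5-H5 breaks and H7-H5 forms. In the ring, C7-C8 rises to a double bond, C6-C5 rises to a double bond, and C8-C6 drops to a single bond.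

The one changed group stands on C6 on both sides: a hydrogen in the hydrogen member, a phenoxy group in the phenoxy member. C6 is an atom of C8-C6 and of C6-C5. It is next to C5, which gives up H5, and C8 stands between it and C7, which gives up H7.

Reactants and products keep their gas-phase structures, and the solvent model is applied to these in a single-point calculation; both reaction energies are defined alike: the difference between the separate, relaxed molecules of the two sides, with the left-hand side subtracted; the four reaction energies are electronic energies, computed at B3LYP-D3(BJ)/def2-SVP; which member has the lower, that is the more negative, reaction energy is said only for differences above 1.0 kcal/mol.

For the reaction energy in the gas phase the calculation returns 3.6 kcal/mol for the hydrogen member and 7.3 kcal/mol for the phenoxy member: a difference of 3.7 kcal/mol, and the hydrogen member lies lower.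

The reaction energies in a conductor-like polarizable continuum model of acetonitrile are 1.4 kcal/mol (the hydrogen member) and 5.0 kcal/mol (the phenoxy member): a difference of 3.6 kcal/mol, and the hydrogen member lies lower.

On paper, the phenoxy member's reaction forwards and the hydrogen member's backwards add up to an exchange, whose energy is the phenoxy member's reaction energy less the hydrogen member's.

Putting the conductor-like model of acetonitrile in place of the gas phase shifts the hydrogen member's reaction energy by -2.2 kcal/mol and the phenoxy member's by -2.3 kcal/mol; that takes the difference from +3.7 kcal/mol to +3.6 kcal/mol: a change of 0.1 kcal/mol.

For 213 pairs from 178 reactions of the class, the median shift of a reaction energy is 1.1 kcal/mol in size, the median change of a difference 0.1 kcal/mol; eight in ten differences change by 0.3 kcal/mol or less; ranking is possible in the gas phase for 88 pairs: in the conductor-like model of acetonitrile the ranking comes out the same in 82, opposite in none, too close to call in 6; that count includes this pair.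

If a further pair from the class is to be judged, the difference in the gas phase is kept as the estimate in the conductor-like model of acetonitrile, with 0.3 kcal/mol either way covering eight cases out of ten; in 82 of the 88 ranked pairs the lower member stays the same; one reaction energy alone shifts by 1.1 kcal/mol in the median, at least double the 0.1 kcal/mol of a difference; the accuracy of the continuum model is not what these counts test.

In this pair the difference changes by 0.1 kcal/mol, within the rule's 0.3 kcal/mol; the ranking is the same both times: the hydrogen member lies lower in the gas phase and in the conductor-like model of acetonitrile.

How often such an estimate holds was counted on some computed cases of the class; for further cases it may hold less often.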